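In `C(NC(C[C@H](c1c(cccc1F)F)C)=O)c1cc2[nH]c(=O)c[n:1]c2cc1.c1cc([CH2:8][Br:4])ccc1F>>N(Cc1ccc2[n+:1](cc([nH]c2c1)=O)[CH2:8]c1ccc(F)cc1)C(C[C@@H](C)c1c(F)cccc1F)=O.[Br-:4]` one bond has to be made, N1-C8, and one has to be broken, C8-Br4. The step is a halide displacement at carbon by a pyridine-type nitrogen. C8 is the methylene carbon of the fluorobenzyl bromide, and N1 is the ring nitrogen of the substrate that carries no hydrogen. In the product N1 bears a formal positive charge and Br4 stands alone as bromide.

What has to be known before anyone quotes a barrier for this saddle point? Which kind of energy is meant, and from which zero is it counted? A sceptic puts both questions to every figure.

Behind both energies and geometries stands the neural network potential OrbMol v2. Here the measure is gas-phase electronic energy, from the isolated molecules, unless said otherwise. The calculation assigns the step a 31.1 kcal/mol barrier, in electronic energy, above the separated molecules. The barrier belongs to one starting conformer.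

Is the electronic figure enough, or does the kind of energy move it? The treatment of low modes after Grimme gives each vibration an entropy between that of a harmonic oscillator and that of a free rotor, closer to the rotor the softer the vibration, while zero-point energy and enthalpy stay harmonic. Free energy gives the same saddle point a 46.0 kcal/mol barrier, in free energy (1 atm, 298 K, low modes after Grimme), above the isolated molecules. The barrier counted from the separated molecules climbs by 14.9 kcal/mol once free energy takes the place of electronic energy.

Which number belongs to the second zero that two partners offer, the pair held together? Counted there, the step shows a 41.2 kcal/mol barrier, in electronic energy, above the two partners' complex. The electronic barrier is 10.1 kcal/mol higher from the partners' complex than from the separate molecules. The same zero, taken in free energy, carries a 41.9 kcal/mol barrier, in free energy, above the complex of the two partners. The potential imitates ωB97M-V with def2-TZVPD.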